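`C(CC[CH:1]=[CH2:4])C/[CH:2]=[CH:6]/[CH:8]=[CH2:7]`

Two bonds to make here, C7-C4 and C2-C1, in `C(CC[CH:1]=[CH2:4])C/[CH:2]=[CH:6]/[CH:8]=[CH2:7]>>C1CC[C@@H:1]2[C@H:2](C1)[CH:6]=[CH:8][CH2:7][CH2:4]2`. As drawn, from left to right, this step is an intramolecular Diels-Alder reaction.

The reactant `C(CC[CH:1]=[CH2:4])C/[CH:2]=[CH:6]/[CH:8]=[CH2:7]` is one open chain of ten carbons with no heteroatom anywhere. One end of the chain is a diene: C7-C8 and C6-C2 are drawn double, and the single bond C8-C6 joins them. C7 is a methylene end, while C8, C6 and C2 each bear one hydrogen. The double bond C6-C2 is drawn trans, with C8 and the chain on opposite sides. The other end of the chain is a lone double bond, C4-C1, where C4 is a methylene end and C1 bears one hydrogen. Four methylene groups link C2 to C1, and they carry no substituent.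

Both new bonds run between these two unsaturated ends. C7, at the open end of the diene, bonds to the methylene end C4. C2, where the diene meets the tether, bonds to C1, where the lone double bond meets the tether. Four other bonds change in the same step. C7-C8 drops to a single bond, C6-C2 drops to a single bond, C4-C1 drops to a single bond, and C8-C6 rises to a double bond. No bond breaks outright.

The product `C1CC[C@@H:1]2[C@H:2](C1)[CH:6]=[CH:8][CH2:7][CH2:4]2` has two new six-membered rings that share the new bond C2-C1. One ring holds the double bond C8-C6, and the other holds the four tether methylene groups. C1 and C2 are now stereocentres, each bearing one hydrogen, and C7 and C4 are now ring methylene groups.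

The geometries come from B3LYP-D3(BJ)/def2-SVP; the barriers, electronic energies in the gas phase, count from the reactant at its lowest located minimum. At B3LYP-D3(BJ)/def2-SVP this step's barrier is 20.4 kcal/mol, at ωB97M-V/def2-TZVP 26.1 kcal/mol: a move by +5.7 kcal/mol. In its class, 329 steps computed alike, the same change comes to +5.0 kcal/mol in the median and to between +4.1 kcal/mol and +6.1 kcal/mol in eight of ten: this step lies inside that span. The barrier at B3LYP-D3(BJ)/def2-SVP with the class's median added came within 1.1 kcal/mol of the barrier at ωB97M-V/def2-TZVP in eight of ten or more of these steps: allow for as much on a next step of the class. Tried on this step: 25.4 kcal/mol expected, 26.1 kcal/mol found at ωB97M-V/def2-TZVP: off by 0.7 kcal/mol, inside the allowance.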